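`CC(C)(C)[C@:2]1(C)[CH:6]=[CH:5][O:9]1`

A: C2 carries a tert-butyl group and a methyl group. The whole step as drawn is `CC(C)(C)[C@:2]1(C)[CH:6]=[CH:5][O:9]1>>CC(C)(C)/[C:2](C)=[CH:6]/[CH:5]=[O:9]`.

B: And the neighbours of C2 in the ring?

A: C2 is bonded to O9 and to C6, and both of those are bonded to C5, so the reactant is a four-membered ring of three carbons and one oxygen. C5 and C6 each carry one hydrogen and share the ring's double bond.

B: What does the right-hand side look like?

A: It has no ring. It is an open chain that runs from C2 through C6 to C5 and ends in an aldehyde group, with O9 as its oxygen.

B: Which bond has to go?

A: O9-C2 breaks, and that is the one bond lost. It joins the oxygen to the carbon with the tert-butyl and methyl groups.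

B: And the rest of the ring?

A: C5-C6 drops to a single bond. C6-C2 rises to a double bond. O9-C5 rises to a double bond.

B: What becomes of C2 itself?

A: Its tert-butyl and methyl groups stay on it, and it goes from four neighbours to three. C2 is a stereocentre in the reactant as drawn, and in the product it is a carbon of a double bond.

B: And C5?

A: C5 begins as a ring carbon bonded to O9 by a single bond and ends as the aldehyde carbon.

B: How high is the saddle point between these two structures?

A: Energies are electronic, at B3LYP-D3(BJ)/def2-SVP; the barrier is counted from the minimum at the reactant end of the path; each number in a solvent rests on single points at the gas-phase geometries and is set against the gas phase; 0.5 kcal/mol or less counts as about the same. The calculation gives this ring opening a barrier of 23.9 kcal/mol in the gas phase.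

B: In acetonitrile the conductor-like model lowers the barrier by 2.5 kcal/mol and SMD lowers it by 2.2 kcal/mol.

A: In toluene the conductor-like model lowers the barrier by 1.3 kcal/mol and SMD lowers it by 1.0 kcal/mol.

B: Acetonitrile leaves the barrier 1.2 kcal/mol below where toluene leaves it, both in the conductor-like model.

A: By charge is meant the IAO charge.

B: The labelled atoms are C2, C6, C5 and O9, the ring atoms of the reactant as drawn, and at them O9-C2 breaks, O9-C5 rises to a double bond, C6-C2 rises to a double bond and C5-C6 drops to a single bond.

A: The labelled atoms bear 0.28 e more charge, whatever its sign, at the transition state than at the reactant end of the path. Of every 100 steps computed alike whose labelled atoms bear over 0.10 e more charge, signs aside, at the transition state, acetonitrile in the conductor-like model lowers the barrier in 64, leaves it about the same in 20 and raises it in 16: this step is one of the 64 with the lower barrier; in SMD acetonitrile lowers this step's barrier.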